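Notes to self on this one step: `c12cccc(Nc3scc(C[N:4](CC(C)C)CC(C)C)n3)c2cccc1.C([CH2:6][Cl:5])(=O)NC>>c1(Nc2nc(cs2)C[N+:4](CC(C)C)([CH2:6]C(NC)=O)CC(C)C)cccc2c1cccc2.[Cl-:5]`.

The forecaster thought of charge above all: neutral partners here would have to make an ion pair, and only that pair's own attraction and nearby polar hydrogens could stabilise it. The step is an SN2 attack on an alkyl halide by a tertiary amine. N4-C6 forms, C6-Cl5 breaks, and the chlorine appears as chloride in the products.

The forecaster expected that lack of stabilisation to push the barrier up. The forecaster argued that the amide carbonyl next to C6 would pull the barrier down, because C6 should be more electrophilic and the carbonyl's low acceptor orbital should mix with the breaking bond. The amide hydrogen should also be able to curl round to the departing chloride, and the forecaster thought this would give real stabilisation. Against this, the forecaster reasoned that N4 would pay for its two branched isobutyl groups and its heteroarylmethyl group, which it would have to flatten away as a substituted carbon came in. The thiazolylmethyl arm should slightly reduce its nucleophilicity as well. The reactant pair should also be held together by attractions that the transition state would partly lose, and the forecaster expected this to raise the barrier further. The forecaster concluded that these effects would balance into a single barrier figure. For the geometry it expected C6-Cl5 to be strongly stretched, with ion-pair character at the saddle point. It expected N4-C6 to be substantially formed, and it thought the groups on N4 and the activated electrophile would keep that bond somewhat long.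

Now the calculated side. Both geometries and energies were obtained with OrbMol v2, a neural network potential. Values are gas-phase free energy (Grimme's treatment of low modes, 298 K, 1 atm), measured from the complex of both partners, unless noted.

For this step the calculation gives a barrier of 40.2 kcal/mol, and the blind guess of 27.0 kcal/mol for the barrier turned out 13.2 kcal/mol too low. The barrier comes from one initial conformer.

Next, the transition state itself. GFN2-xTB yielded the Wiberg bond orders and the charges. The computed saddle point has N4-C6 with a bond order of 0.36 in the transition structure, beside C6-Cl5 with a bond order of 0.49.

On the chlorine side, the reactant has a C6-Cl5 separation of 1.79 Å at the path's start. The saddle point shows C6-Cl5 measuring 2.34 Å at the saddle point: the guess of 2.40 Å for C6-Cl5 proved 0.06 Å too long.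

On the nitrogen side, the product has N4-C6 at 1.51 Å at the path's end. The saddle-point value is an N4-C6 distance of 2.08 Å at the saddle, and the forecast of 2.00 Å for N4-C6 turned out 0.08 Å too short. The potential imitates ωB97M-V/def2-TZVPD.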